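Read as drawn, the step `CCC[C:5]#[N+:9][S-:6].C[C:3](C=O)=[CH2:8]>>CCC[C:5]1=[N:9][S:6][C@@:3](C)(C=O)[CH2:8]1` has a propyl chain on C5, and C5 is joined to N9, which carries a formal positive charge and is bonded to S6, with its formal negative charge. In the other molecule C3 bears a methyl group and a formyl group, while C8 is a methylene end. The drawn product joins C5 to C8 and S6 to C3, so C5, N9, S6, C3 and C8 close a five-membered ring that carries no formal charges. C8-C3 drops to a single bond, and the carbon-nitrogen triple bond of the left side appears as a double bond on the right. The step drawn here, read from left to right, is a 1,3-dipolar cycloaddition of a nitrile sulfide to an alkene.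

The saddle point of this step and the minima on both sides were optimised at B3LYP-D3(BJ)/def2-SVP in gas phase, and every other level in this discussion is a single point on those geometries. How high is the saddle point once a level is named, and how much does that number differ from one level to the next? How far does the reaction energy differ over the same levels? The case can speak to these two questions for this one saddle point and nothing beyond it. Unless something else is named, an energy here is an electronic energy at B3LYP-D3(BJ)/def2-SVP in the gas phase, and a barrier is counted from the separated molecules.

The shifts come ahead of the barriers. One single point changes the basis set alone. Set against B3LYP-D3(BJ)/def2-SVP, B3LYP-D3(BJ)/6-31G(d)//B3LYP-D3(BJ)/def2-SVP raises the barrier, counted from the separated molecules, by 1.2 kcal/mol, both in electronic energy in the gas phase. A second stays on that basis set and brings in another functional. Set against B3LYP-D3(BJ)/def2-SVP, M06-2X/6-31G(d)//B3LYP-D3(BJ)/def2-SVP raises the barrier, counted from the separated molecules, by 5.4 kcal/mol, both in electronic energy in the gas phase. Two further single points return to the basis set of the optimisation. Set against B3LYP-D3(BJ)/def2-SVP, ωB97X-D/def2-SVP//B3LYP-D3(BJ)/def2-SVP raises the barrier, counted from the separated molecules, by 4.5 kcal/mol, both in electronic energy in the gas phase. Set against B3LYP-D3(BJ)/def2-SVP, PBE0-D3(BJ)/def2-SVP//B3LYP-D3(BJ)/def2-SVP moves the barrier, counted from the separated molecules, by 0.4 kcal/mol, which counts as about the same, both in electronic energy in the gas phase.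

Now the barriers themselves. For the saddle point as optimised, the calculation gives a barrier in electronic energy above the separated molecules at B3LYP-D3(BJ)/def2-SVP in the gas phase that comes to 2.3 kcal/mol. The single point with the changed basis set yields a barrier in electronic energy above the separated molecules at B3LYP-D3(BJ)/6-31G(d)//B3LYP-D3(BJ)/def2-SVP in the gas phase that comes to 3.5 kcal/mol. Next comes a barrier in electronic energy above the separated molecules at M06-2X/6-31G(d)//B3LYP-D3(BJ)/def2-SVP in the gas phase that comes to 7.7 kcal/mol. Then the computed value is a barrier in electronic energy above the separated molecules at ωB97X-D/def2-SVP//B3LYP-D3(BJ)/def2-SVP in the gas phase that comes to 6.7 kcal/mol. The last single point has a barrier in electronic energy above the separated molecules at PBE0-D3(BJ)/def2-SVP//B3LYP-D3(BJ)/def2-SVP in the gas phase that comes to 1.8 kcal/mol, and beside it stands a barrier in electronic energy above the complex of the two partners at PBE0-D3(BJ)/def2-SVP//B3LYP-D3(BJ)/def2-SVP in the gas phase that comes to 8.9 kcal/mol. The depth of the complex is no sharp number here: in a double-zeta basis close partners borrow each other's basis functions, and that lowers both the complex and the transition state by a few kcal/mol against the separated molecules.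

The right-hand side of the step remains, the five-membered ring `CCCC1=NS[C@@](C)(C=O)C1`. What do the same levels give for the reaction energy? For the minima as optimised there is a reaction energy of -42.0 kcal/mol in electronic energy between the separate, relaxed molecules of the two sides at B3LYP-D3(BJ)/def2-SVP in the gas phase. The single point with the changed basis set has a reaction energy of -41.3 kcal/mol in electronic energy between the separate, relaxed molecules of the two sides at B3LYP-D3(BJ)/6-31G(d)//B3LYP-D3(BJ)/def2-SVP in the gas phase. Next comes a reaction energy of -44.9 kcal/mol in electronic energy between the separate, relaxed molecules of the two sides at M06-2X/6-31G(d)//B3LYP-D3(BJ)/def2-SVP in the gas phase. Then stands a reaction energy of -47.8 kcal/mol in electronic energy between the separate, relaxed molecules of the two sides at ωB97X-D/def2-SVP//B3LYP-D3(BJ)/def2-SVP in the gas phase. The last single point gives a reaction energy of -51.0 kcal/mol in electronic energy between the separate, relaxed molecules of the two sides at PBE0-D3(BJ)/def2-SVP//B3LYP-D3(BJ)/def2-SVP in the gas phase.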